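Notes to self on the loss of carbon dioxide from `O=[C:7]1[O:9][CH2:6][C@@:5]12CO2`. Start with what is drawn. C5 is a spiro carbon: it belongs to a four-membered lactone ring and to an epoxide ring. In the lactone, C5 is bonded to the carbonyl carbon C7 and to the methylene carbon C6. C7 carries the outside carbonyl oxygen and the ring oxygen O9, and O9 is bonded to C6. The epoxide oxygen and the epoxide methylene both sit on C5 and take no part in the bond changes.

The products are `[CH2:6]=[C:5]1CO1` and `O=[C:7]=[O:9]`. To get there, C7-C5 breaks and O9-C6 breaks. C6-C5 rises to a double bond, and C7-O9 rises to a double bond. The epoxide ring is still there in the alkene product, now with the new methylene end outside the ring. At the saddle point the reacting atoms C5, C6, O9 and C7 form a ring of four atoms.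

The saddle point and the minima on both sides of it were optimised at B3LYP-D3(BJ)/def2-SVP; the other levels are single points on those geometries. Questions to keep open: how high is the climb at the geometry's own level, and what does each of the other two functionals give for it?

Convention for the energies: what follows is electronic energy at B3LYP-D3(BJ)/def2-SVP in the gas phase wherever nothing else is named, with each barrier counted from the minimum at the reactant end of the path. For the climb, the calculation gives a barrier of 47.9 kcal/mol in electronic energy above the minimum at the reactant end of the path at B3LYP-D3(BJ)/def2-SVP in the gas phase. For the energy change across the step it gives a reaction energy of -14.4 kcal/mol in electronic energy between the minima at the two ends of the path at B3LYP-D3(BJ)/def2-SVP in the gas phase.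

Now the first of the other functionals. The calculation gives a barrier of 54.2 kcal/mol in electronic energy above the minimum at the reactant end of the path at M06-2X/def2-TZVP//B3LYP-D3(BJ)/def2-SVP in the gas phase. Against the starting level, going from B3LYP-D3(BJ)/def2-SVP to M06-2X/def2-TZVP//B3LYP-D3(BJ)/def2-SVP, in electronic energy in the gas phase, raises the barrier, counted from the minimum at the reactant end of the path, by 6.3 kcal/mol. For the two ends it gives a reaction energy of -13.7 kcal/mol in electronic energy between the minima at the two ends of the path at M06-2X/def2-TZVP//B3LYP-D3(BJ)/def2-SVP in the gas phase.

Then the second one. Here the calculation gives a barrier of 53.0 kcal/mol in electronic energy above the minimum at the reactant end of the path at ωB97M-V/def2-TZVP//B3LYP-D3(BJ)/def2-SVP in the gas phase. Alongside it comes a reaction energy of -12.6 kcal/mol in electronic energy between the minima at the two ends of the path at ωB97M-V/def2-TZVP//B3LYP-D3(BJ)/def2-SVP in the gas phase. As for the shift, going from B3LYP-D3(BJ)/def2-SVP to ωB97M-V/def2-TZVP//B3LYP-D3(BJ)/def2-SVP, in electronic energy in the gas phase, raises the barrier, counted from the minimum at the reactant end of the path, by 5.1 kcal/mol.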